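`C[C:1]#[CH:5].C1CCC([S:6][OH:8])C1>>C/[CH:1]=[CH:5]/[S@:6](C1CCCC1)=[O:8]`

`C[C:1]#[CH:5].Fc1c(F)c(F)c([S:6][OH:8])c(F)c1F>>C/[CH:1]=[CH:5]/[S@:6](c1c(F)c(F)c(F)c(F)c1F)=[O:8]`

The pair shown is made of two reactions of a single class: each time, from left to right as drawn, a syn addition of a sulfenic acid to an alkyne over five centres, giving the vinyl sulfoxide.

Both the cyclopentyl member and the pentafluorophenyl member start from the same alkyne, a three-carbon chain whose triple bond joins C1, which carries the methyl group, to the terminal carbon C5, which carries one hydrogen. On the left-hand side of each reaction, this alkyne stands beside a sulfenic acid, in which S6 is bonded to O8 and O8 bears H8. On the right-hand side of each stands a single molecule, the vinyl sulfoxide. Two bonds are present there that the left-hand side lacks, C1-H8 and C5-S6, and one bond of the left-hand side is gone, O8-H8. C1-C5 is drawn as a double bond on the right-hand side, in place of the triple bond on the left-hand side, and S6-O8 as a double bond in place of the single bond.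

The one group that is changed is the group on S6. In the cyclopentyl member it is a saturated ring of five carbons; in the pentafluorophenyl member it is a six-membered carbon ring bearing five fluorine atoms. In each member, a ring carbon is bonded directly to S6, and S6 is an atom whose bonds change. This places the group on such an atom on both sides of the reaction. On the right-hand side, S6 bears this group, O8 and C5.

In the solvent model no structure is relaxed again: reactants and products stand as optimised in the gas phase; a reaction energy is, for both members, the difference between the separate, relaxed molecules of the two sides, left-hand side subtracted from right-hand side; the level B3LYP-D3(BJ)/def2-SVP and electronic energy are common to the four reaction energies; reaction energies are ranked with their signs, the more negative being the lower, and not ranked at 1.0 kcal/mol or less apart.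

In the gas phase the cyclopentyl member shows a reaction energy of -27.7 kcal/mol, the pentafluorophenyl member one of -20.4 kcal/mol; the difference comes to 7.3 kcal/mol, and the lower value belongs to the cyclopentyl member.

The reaction energies in a conductor-like polarizable continuum model of acetonitrile are -26.5 kcal/mol (the cyclopentyl member) and -19.8 kcal/mol (the pentafluorophenyl member), so that the cyclopentyl member lies 6.7 kcal/mol lower.

The difference, the pentafluorophenyl member's reaction energy less the cyclopentyl member's, is what a formal exchange would cost or give: the pentafluorophenyl member's reaction forwards together with the cyclopentyl member's backwards.

The step from the gas phase to the conductor-like model of acetonitrile changes the reaction energy of the cyclopentyl member by +1.2 kcal/mol and that of the pentafluorophenyl member by +0.6 kcal/mol; the difference between the two changes by 0.6 kcal/mol, from +7.3 kcal/mol to +6.7 kcal/mol.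

Within the class (279 counted pairs from 200 reactions), the median shift of a reaction energy is 0.9 kcal/mol in size, the median change of a difference 0.5 kcal/mol; eight in ten differences change by 1.0 kcal/mol or less; 191 pairs can be ranked in the gas phase, and in the conductor-like model of acetonitrile the ranking is unchanged in 176, reversed in none and lost, as too close, in 15; this pair is one of the pairs counted for the class.

For a pair of the class that was not counted, take the difference in the conductor-like model of acetonitrile to be its value in the gas phase: within 1.0 kcal/mol of that value eight times out of ten; of the 191 ranked pairs the ranking survives in 176; single reaction energies are shifted more, but less than twice as much: 0.9 kcal/mol against 0.5 kcal/mol in the median; whether the continuum model is right in itself, these counts do not say.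

Carried over unchanged, this pair's difference would be off by 0.6 kcal/mol, within the 1.0 kcal/mol allowed; and the cyclopentyl member keeps the lower reaction energy from the gas phase to the conductor-like model of acetonitrile.

How often such an estimate holds was counted on some computed cases of the class; for further cases it may hold less often.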